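What sits on the reacting atoms? Start with `Clc1ccccc1[C:3]([CH:8]=[C:9]=[O:10])=[O:6]`. C3 is a ketone carbon: it carries O6 as its carbonyl oxygen and an aromatic ring with a chlorine at the ortho position. Next to it stands C8, which bears one hydrogen. C8 is joined by a double bond to C9, the central carbon of the ketene unit, and the other double bond of C9 goes to O10. Now look at `CO[C:5]#[CH:7]`. This is a terminal alkyne: C5 carries a methoxy group through its oxygen, and C7 at the other end bears one hydrogen. Together, these two molecules lead to `CO[c:5]1[o:6][c:3](-c2ccccc2Cl)[cH:8][c:9](=[O:10])[cH:7]1`. The step drawn here, read from left to right, is a [4+2] cycloaddition of an alpha-oxoketene with an alkyne to a 4H-pyran-4-one.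

Which bonds must change, then? Two bonds form. O6-C5 joins the ketone oxygen to the alkyne carbon that bears the methoxy group, and C9-C7 joins the central ketene carbon to the alkyne carbon that bears the hydrogen. No bond breaks, and neither molecule loses an atom. What happens to the bonds already there? O6-C3 drops to a single bond, and so does C8-C9, while C3-C8 rises to a double bond. C5-C7, a triple bond in the alkyne, drops to a double bond. And what is new in the product? A six-membered ring, in which O6 now links C3 to C5 and C9 now links C8 to C7, with O10 as the ring's carbonyl oxygen on C9.

Both barriers are electronic energies in the gas phase, counted from the separated molecules, on geometries from B3LYP-D3(BJ)/def2-SVP. At M06-2X/def2-TZVP this step's barrier is 10.0 kcal/mol, at ωB97M-V/def2-TZVP 9.6 kcal/mol: a move by -0.4 kcal/mol. The class's own record, 47 steps computed alike: a median move of -0.8 kcal/mol, eight of ten from -1.6 kcal/mol to -0.2 kcal/mol: this step lies inside that span. What to allow for on a next step of this class computed alike: 0.8 kcal/mol around the barrier at M06-2X/def2-TZVP with the class's median added, as in eight of ten or more of these steps. For this step too the sum came within the allowance: 9.2 kcal/mol, 0.4 kcal/mol from its barrier at ωB97M-V/def2-TZVP.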